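The bonds that have to be made and changed in `C[C:8](=[O:7])[N-:9][N+:5]#[C:4]C(F)F>>C[c:8]1[o:7][c:4](C(F)F)[n:5][n:9]1` are C4-O7, which forms, and N9-C8, C4-N5 and C8-O7, which change their order. The step drawn here, read from left to right, is a ring closure of an N-acyl nitrile imine to a 1,3,4-oxadiazole. The reactant is an open chain with two formal charges as drawn, a negative one on N9 and a positive one on N5. At one end stands an acetyl group: C8 carries a methyl group and a double bond to O7, and its third bond goes to N9. N9 is the anionic nitrogen, bonded to C8 and to N5. N5 is the cationic nitrogen, joined to N9 and bound by a triple bond to C4. C4 forms the other end of the chain and carries a difluoromethyl group, whose carbon bears one hydrogen and two fluorines. The chain runs O7, C8, N9, N5, C4, and the two ends of that run are the atoms that must meet. The new bond C4-O7 closes a five-membered ring of O7, C8, N9, N5 and C4. In a drawing of that ring with localised bonds, C8-O7 drops to a single bond, N9-C8 rises to a double bond, and C4-N5 goes from a triple bond to a double bond. The product is neutral as drawn, with the methyl group on C8 and the difluoromethyl group on C4. Both barriers are electronic energies in the gas phase, counted from the reactant at its lowest located minimum, on geometries from B3LYP-D3(BJ)/def2-SVP. This step's barrier is 8.2 kcal/mol at B3LYP/def2-SVP and 7.5 kcal/mol at B3LYP-D3(BJ)/def2-SVP: it moves by -0.7 kcal/mol. Over 97 steps of the class, computed alike, that change has a median of -1.1 kcal/mol; its middle eight tenths run from -1.2 kcal/mol to -0.8 kcal/mol: this step lies over the upper end of that span. The barrier at B3LYP/def2-SVP with the class's median added came within 0.3 kcal/mol of the barrier at B3LYP-D3(BJ)/def2-SVP in eight of ten or more of these steps: allow for as much on a next step of the class. On this step itself 8.2 kcal/mol with the median added gives 7.1 kcal/mol, 0.4 kcal/mol from the 7.5 kcal/mol at B3LYP-D3(BJ)/def2-SVP: outside that allowance; without the median added the miss is 0.7 kcal/mol; this step is itself among the 97 steps counted.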